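`C/[CH:4]=[CH:5]/[CH:8]=[CH2:7].O=C1C=CC(=O)[CH:6]=[C:3]1Br`

Start with the quinone. In `O=C1C=CC(=O)[C:3](Br)=[CH:6]1` the ring double bond runs between C3 and C6, C3 carries bromine, C6 carries hydrogen, and each of the two is attached to a carbonyl carbon. This partner stays the same in all four reactions. The other partner is a diene, with C4 and C7 as its two terminal carbons and C5 and C8 between them. C7 is a bare methylene end in every case, and C4 carries the group that varies. The methyl member starts from `[CH2:7]=[CH:8]/[CH:5]=[CH:4]/C`, the methoxy member from `[CH2:7]=[CH:8]/[CH:5]=[CH:4]/OC`, the fluoro member from `[CH2:7]=[CH:8]/[CH:5]=[CH:4]/F` and the trifluoromethyl member from `[CH2:7]=[CH:8]/[CH:5]=[CH:4]/C(F)(F)F`. The varied group sits right on a reacting atom, C4.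

The drawings sort the members into two pairs. In the methoxy and fluoro members, C4 is bonded to a heteroatom, oxygen in one and fluorine in the other. In the methyl and trifluoromethyl members, C4 is bonded to a carbon, which bears hydrogens in one and fluorines in the other.

The reaction is the same throughout; the methyl case as an example: `C/[CH:4]=[CH:5]/[CH:8]=[CH2:7].O=C1C=CC(=O)[CH:6]=[C:3]1Br>>C[C@H:4]1[CH:5]=[CH:8][CH2:7][C@@:3]2(Br)C(=O)C=CC(=O)[C@@H:6]12`. Two bonds form, C7-C3 and C4-C6. C8-C5 rises to a double bond. C7-C8 drops to a single bond, C5-C4 drops to a single bond and C3-C6 drops to a single bond. The reacting atoms form a ring of six atoms at the transition state. The methyl product, `C[C@H:4]1[CH:5]=[CH:8][CH2:7][C@@:3]2(Br)C(=O)C=CC(=O)[C@@H:6]12`, keeps bromine on C3 and the varied group on C4, and its new ring double bond lies between C5 and C8.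

What would one guess from the drawings alone? The forecaster reasoned that the quinone was strongly electron-poor and that the barrier would be governed mainly by how electron-rich the diene was. The forecaster judged that the methoxy group would be the strongest donor through its oxygen lone pair and that this member should have the lowest barrier. The methyl group was expected to be a weaker donor and should come second. The forecaster thought that fluorine would donate a little through its lone pair and withdraw density by induction, and that it should come third. The trifluoromethyl group was expected to be purely withdrawing, and it should have the highest barrier. The forecaster concluded that the barriers would rise in the order methoxy, methyl, fluoro, trifluoromethyl.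

Now the energies. The level is ωB97M-V/def2-TZVP//B3LYP-D3(BJ)/def2-SVP in the gas phase and the energies are given in electronic energy, unless something else is named; a barrier is counted from the separated molecules.

The barriers come next. The blind forecast that the barriers would rise in the order the methoxy member, the methyl member, the fluoro member and the trifluoromethyl member holds: in rising order of the barrier in electronic energy above the separated molecules at ωB97M-V/def2-TZVP//B3LYP-D3(BJ)/def2-SVP in the gas phase: the methoxy member, 11.6 kcal/mol; the methyl member, 12.7 kcal/mol; the fluoro member, 15.2 kcal/mol; the trifluoromethyl member, 17.4 kcal/mol. The calculation gives a range of 5.8 kcal/mol between the lowest and the highest value of the barrier in electronic energy above the separated molecules at ωB97M-V/def2-TZVP//B3LYP-D3(BJ)/def2-SVP in the gas phase in the series.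

Which other quantity changes from member to member along with the barrier? Start with the geometry of the transition state and the charges on its atoms. Bond orders are Wiberg bond orders in the IAO basis and charges are IAO charges, at B3LYP-D3(BJ)/def2-SVP. The transition state is early in all four members.

The forming bond at the carbon with the varied group is C4-C6. In rising order of the length of C4-C6 at the transition state: the trifluoromethyl member, 2.15 Å, and the fluoro member, 2.16 Å, about the same; the methyl member, 2.20 Å; the methoxy member, 2.38 Å.

Does the C4-C6 distance go along with the barrier?

Among the four members, in every pair that differs in both, the lower barrier in electronic energy above the separated molecules at ωB97M-V/def2-TZVP//B3LYP-D3(BJ)/def2-SVP in the gas phase goes with the longer C4-C6 distance at the transition state; in one further pair the barrier differs though that distance does not.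

The other new bond is C7-C3, at the bare end of the diene. Each transition state lets the two distances be set side by side. C7-C3 at the transition state of the methyl member, 2.24 Å, is longer than C4-C6, 2.20 Å, and C7-C3 at the transition state of the fluoro member, 2.26 Å, is longer than C4-C6, 2.16 Å. In the optimised structure of the last member, C4-C6 at the transition state of the trifluoromethyl member, 2.15 Å, is shorter than C7-C3, 2.29 Å. Then the oxygen-bearing case: C7-C3 at the transition state of the methoxy member, 2.07 Å, is shorter than C4-C6, 2.38 Å, and at the transition state of the methoxy member, C4-C6 is less advanced than C7-C3.

Now the charges, taking C4 as the atom that carries the varied group. In rising order of the charge on C4 at the transition state: the trifluoromethyl member, -0.15 e; the methyl member, -0.06 e; the methoxy member, 0.13 e; the fluoro member, 0.20 e.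

Does the charge on C4 go along with the barrier?

Among the four members, in four of the six pairs that differ in both, the lower barrier in electronic energy above the separated molecules at ωB97M-V/def2-TZVP//B3LYP-D3(BJ)/def2-SVP in the gas phase goes with the more positive charge on C4 at the transition state, in the other two with the more negative: the two do not go one way together.

On the quinone side, C6 is the atom that meets C4. In rising order of the charge on C6 at the transition state: the methoxy member, -0.23 e; the fluoro member, -0.19 e, and the methyl member, -0.18 e, and the trifluoromethyl member, -0.17 e, about the same.

Now the overall reaction, from the two partners to the ring product. The calculation comes to a reaction energy of -43.2 kcal/mol in electronic energy between the separate, relaxed molecules of the two sides at ωB97M-V/def2-TZVP//B3LYP-D3(BJ)/def2-SVP in the gas phase for the methyl member. Next stands a reaction energy of -41.5 kcal/mol in electronic energy between the separate, relaxed molecules of the two sides at ωB97M-V/def2-TZVP//B3LYP-D3(BJ)/def2-SVP in the gas phase for the methoxy member. Then comes a reaction energy of -46.4 kcal/mol in electronic energy between the separate, relaxed molecules of the two sides at ωB97M-V/def2-TZVP//B3LYP-D3(BJ)/def2-SVP in the gas phase for the fluoro member. The fourth entry is a reaction energy of -42.5 kcal/mol in electronic energy between the separate, relaxed molecules of the two sides at ωB97M-V/def2-TZVP//B3LYP-D3(BJ)/def2-SVP in the gas phase for the trifluoromethyl member.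

Does the reaction energy go along with the barrier here?

Among the four members, in three of the four pairs that differ in both, the lower barrier in electronic energy above the separated molecules at ωB97M-V/def2-TZVP//B3LYP-D3(BJ)/def2-SVP in the gas phase goes with the higher reaction energy between the separate, relaxed molecules of the two sides, in the other one with the lower; in two further pairs the barrier differs though the reaction energy does not.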